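I start with what is drawn. The reactant is `FC(F)(F)O/[CH:2]=[CH:1]/[CH2:6][O:5][CH:8]=[CH2:3]`. An oxygen, O5, joins two unsaturated arms. One arm is a vinyl group, C8 and C3, with C8 on the oxygen and C3 as the free methylene end. The other arm is an allyl chain: C6 is the methylene on O5, then C1, then C2. C2 carries a trifluoromethoxy group. That is the only substituent on the reacting atoms.

Now the product, `FC(F)(F)O[C@H:2]([CH2:3][CH:8]=[O:5])[CH:1]=[CH2:6]`. C2 is bonded to C3 and still holds its trifluoromethoxy group. C8 is an aldehyde carbon. C6 is a terminal methylene.

I list the changes. C3-C2 forms. O5-C6 breaks. C8-O5 rises to a double bond. C6-C1 rises to a double bond. C3-C8 drops to a single bond. C1-C2 drops to a single bond. I count the reacting atoms around: C3, C8, O5, C6, C1, C2. At the transition state they form a ring of six atoms, and its computed shape is a boat.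

My questions are these. Where on the path does the transition state lie? How high is it? Do the forming bond and the breaking bond change together, or one after the other?

I need conventions before I walk the path. On energies, what follows is electronic energy at B3LYP-D3(BJ)/def2-SVP in the gas phase wherever nothing else is named, with each barrier counted from the minimum at the reactant end of the path. On bonding, the bond orders are of Wiberg's kind, in the IAO basis.

I begin near the reactant end and look at two things: the gap between the two carbon ends, and the link from oxygen to the allyl methylene. 24% into the stretch of the path in which the bonds change, the electronic energy at B3LYP-D3(BJ)/def2-SVP in the gas phase stands at 25.8 kcal/mol above the minimum at the reactant end of the path; C3-C2 is 2.56 Å long (bond order 0.11), O5-C6 is 1.77 Å long (0.64).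

I move on along the path and keep my eye on the same two contacts. 50% into that stretch the energy stands at 29.8 kcal/mol; C3-C2 is 2.31 Å long (bond order 0.39), O5-C6 is 2.07 Å long (0.28).

Where is the top? In the calculation, the transition state lies at 43% of the stretch of the path in which the bonds change.

How high is it? The saddle point stands for a barrier of 30.4 kcal/mol in electronic energy above the minimum at the reactant end of the path at B3LYP-D3(BJ)/def2-SVP in the gas phase. A second energy on the same geometries yields a barrier of 36.6 kcal/mol in electronic energy above the minimum at the reactant end of the path at ωB97M-V/def2-TZVP//B3LYP-D3(BJ)/def2-SVP in the gas phase.

One question is left, the sequence of the two bonds. I take each bond in turn and ask where it passes the midpoint of its own change. For the breaking bond, O5-C6 reaches half of its change at 36% of the stretch of the path in which the bonds change. For the forming bond, C3-C2 reaches half of its change at 57% of that stretch. As for the sequence, along the path C3-C2 lags behind O5-C6.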